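The forecaster could see the structures and the bonds that change. It could see no number of the calculation. The reaction as drawn is `[c:1]1([Cl:4])c2c(nc(cc2)C#Cc2cccnc2)ccc1.c1cc[n-:8]c1>>[Cl-:4].c1c(C#Cc2cnccc2)nc2c([c:1](-[n:8]3cccc3)ccc2)c1`.

The step is an attack of an anion at a halogen-bearing aromatic carbon.

What do the structures show? In the substrate, Cl4 sits on C1 of a six-membered carbon ring. That ring is fused to a ring with one nitrogen, and this second ring carries an alkyne arm ending in a pyridine ring. In the pyrrolide, the negative charge is drawn on N8. C1-N8 forms and Cl4-C1 breaks.

How high should the barrier be? The forecaster noted that the substrate had no nitro-type activator. It reasoned that attack at C1 would place negative charge on the ortho and para carbons of the carbocyclic ring. It thought this charge could reach the quinoline nitrogen. It judged the activation real but moderate. The pyrrolide was thought to be a soft anion and a modest nucleophile. Chloride was thought to be a good leaving group. The forecaster reasoned that binding between the two partners would add to the climb, and that disturbing the carbocyclic ring would cost energy.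

What should the two bonds look like at the transition state? The forecaster pictured a single concerted transition state with a partly pyramidalised ring carbon. It expected C1-N8 to be well formed but long. It reasoned that a concerted step with chloride would noticeably loosen Cl4-C1 while the nitrogen was arriving.

Now the energies. Counting starts at the complex of the two partners, with gas-phase electronic energy. The source of coordinates and energies is a neural network potential, OrbMol v2.

The calculation yields a barrier of 16.8 kcal/mol; the blind forecast of 22.0 kcal/mol for the barrier lay 5.2 kcal/mol too high. Next comes a -33.5 kcal/mol reaction energy from start to end of the path, where the products lie together as one complex. The start is one located arrangement of the partners, in one conformer, which need not be the lowest.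

Now the two bonds. Bond orders (Wiberg) and charges were taken from GFN2-xTB.

What does the new bond look like? The saddle point has a C1-N8 bond order of 0.35 at the transition state. The same structure shows C1-N8 of length 2.03 Å at the saddle point, and the guess of 1.80 Å for C1-N8 was 0.23 Å too short. The product has C1-N8 measuring 1.42 Å at the path's end.

And the bond to chlorine? The reactant has Cl4-C1 of length 1.73 Å in the path's first minimum. The saddle point has a Cl4-C1 bond order of 0.92 in the transition state. The same structure shows Cl4-C1 measuring 1.78 Å in the transition state, and the forecast of 2.10 Å for Cl4-C1 proved 0.32 Å too long. The potential approximates ωB97M-V with def2-TZVPD. One shift fitted to DFT on similar steps lowered the energy of the saddle point by three tenths of a kcal/mol.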